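The task: follow the step `C[N+:7](=[CH2:3])[CH2-:4].C[C:6]#[C:8]c1cccc(F)c1>>C[N:7]1[CH2:3][C:6](C)=[C:8](c2cccc(F)c2)[CH2:4]1` along its path from the two partners to the ring, and state how high its barrier stands and where its transition state lies.

Two bonds have to be made, C3-C6 and C4-C8, and both are new carbon-carbon bonds. C3-N7 drops to a single bond. C6-C8 is drawn triple in the alkyne `CC#Cc1cccc(F)c1` and double in the ring of `CC1=C(c2cccc(F)c2)CN(C)C1`. Every pair of atoms bonded on the left stays bonded on the right.

In the azomethine ylide `[CH2:3]=[N+:7]([CH2-:4])C`, N7 carries a methyl group and the positive formal charge. C3 is the methylene carbon doubly bonded to N7, and C4 is the methylene carbon with the negative formal charge, singly bonded to N7. In the alkyne, C6 bears a methyl group and C8 bears the fluorophenyl group. The new bonds join C3 to the methyl-bearing carbon and C4 to the aryl-bearing carbon. As drawn, the product holds a five-membered ring and carries no formal charges. Its atoms, in order round the ring, are N7, C3, C6, C8 and C4. The methyl group on N7 and the fluorine on the aryl group stay as they were.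

The step drawn here, read from left to right, is a 1,3-dipolar cycloaddition of an azomethine ylide to an alkyne.

With the structures read, the path needs its setting. The setting, unless another is named: electronic energy, B3LYP-D3(BJ)/def2-SVP, the gas phase, with a barrier measured from the complex of the two partners. For the bonds, the charges are IAO charges and the bond orders are of Wiberg's kind, in the IAO basis. In the calculation, the path runs in one stage.

Where does the transition state lie? The transition state comes at 27% of the stretch of the path in which the bonds change.

The atoms to watch are C3 and C6 on one side of the ring, C4 and C8 on the other. Take C3-C6 and C4-C8: 27% of the way along the stretch of the path in which the bonds change, the electronic energy at B3LYP-D3(BJ)/def2-SVP in the gas phase lies 4.2 kcal/mol above the complex of the two partners; C3-C6 measures 2.43 Å (bond order 0.22), C4-C8 measures 2.62 Å (0.15).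

How high is the barrier? The calculation gives a barrier that comes to 4.2 kcal/mol above the complex of the two partners, in electronic energy at B3LYP-D3(BJ)/def2-SVP in the gas phase. Beside it stands a barrier that comes to 5.6 kcal/mol above the complex of the two partners, in electronic energy at ωB97M-V/def2-TZVP//B3LYP-D3(BJ)/def2-SVP in the gas phase.

Is this transition state early or late? Early or late is judged here by the bond orders: on average the two forming bonds have come 18% of their way at the transition state (early under 40%, late over 60%), which makes it early; the place on the way, in per cent of the stretch, is a second measure.

Then look once more at C3-C6 and C4-C8: 99% of the way along the stretch of the path in which the bonds change, the electronic energy at B3LYP-D3(BJ)/def2-SVP in the gas phase lies 57.5 kcal/mol below the complex of the two partners; C3-C6 measures 1.55 Å (bond order 0.97), C4-C8 measures 1.58 Å (0.94).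

At 99% of that stretch the path is not yet at its end: the energy there lies 19.0 kcal/mol above the minimum at the product end of the path. The step as a whole has a reaction energy of -76.5 kcal/mol between the minima at the two ends of the path, in electronic energy at B3LYP-D3(BJ)/def2-SVP in the gas phase.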